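The bonds that change in `CO[C:4]1=[N:2][C@@H:1]([N+](=O)[O-])[CH2:6]1>>CO[C:4](/[N:2]=[CH:1]\[N+](=O)[O-])=[CH2:6]` are C6-C1, C6-C4, N2-C1 and C4-N2. C6-C1 breaks, and that is the one bond drawn as lost. C6-C4 rises to a double bond, N2-C1 rises to a double bond, and C4-N2 drops to a single bond. What stands where? C4 carries the methoxy group, C1 carries the nitro group and one hydrogen, and C6 is a methylene joined to both. The ring as drawn has four atoms; the product is an open chain with a methylene end on C4 and the nitro group on C1.

As drawn, from left to right, this step is a four-electron ring opening of a 1-azetine.

A class name gives no energy, so three things have to be known. How high is the barrier? What is the energy of the open chain against the ring? And how much of each number belongs to the level that produced it? The geometries have to be pinned down as well. The saddle point and the minima on both sides were optimised at B3LYP-D3(BJ)/def2-SVP, and every other level below is a single point on those geometries. The level is B3LYP-D3(BJ)/def2-SVP in the gas phase and the energies are given in electronic energy, unless something else is named; a barrier is counted from the reactant at its lowest located minimum.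

Start with the geometry's own level. The calculation finds a barrier in electronic energy above the reactant at its lowest located minimum at B3LYP-D3(BJ)/def2-SVP in the gas phase that comes to 36.1 kcal/mol. For the step from ring to chain it has a reaction energy in electronic energy between the separate, relaxed molecules of the two sides at B3LYP-D3(BJ)/def2-SVP in the gas phase that comes to 7.7 kcal/mol.

Can either number be taken at face value? One test is to change the functional and keep the basis set. The single points give a barrier in electronic energy above the reactant at its lowest located minimum at PBE0-D3(BJ)/def2-SVP//B3LYP-D3(BJ)/def2-SVP in the gas phase that comes to 40.0 kcal/mol. Set against B3LYP-D3(BJ)/def2-SVP, PBE0-D3(BJ)/def2-SVP//B3LYP-D3(BJ)/def2-SVP raises the barrier, counted from the reactant at its lowest located minimum, by 3.9 kcal/mol, both in electronic energy in the gas phase. What of the two ends of the step? Here the computed value is a reaction energy in electronic energy between the separate, relaxed molecules of the two sides at PBE0-D3(BJ)/def2-SVP//B3LYP-D3(BJ)/def2-SVP in the gas phase that comes to 14.1 kcal/mol.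

One question remains: what does the basis set do at this functional? Keep the functional and change the basis set. The next single points give a barrier in electronic energy above the reactant at its lowest located minimum at PBE0-D3(BJ)/def2-TZVP//B3LYP-D3(BJ)/def2-SVP in the gas phase that comes to 40.0 kcal/mol. Set against B3LYP-D3(BJ)/def2-SVP, PBE0-D3(BJ)/def2-TZVP//B3LYP-D3(BJ)/def2-SVP raises the barrier, counted from the reactant at its lowest located minimum, by 3.9 kcal/mol, both in electronic energy in the gas phase. For the two ends of the step, the same single points bring a reaction energy in electronic energy between the separate, relaxed molecules of the two sides at PBE0-D3(BJ)/def2-TZVP//B3LYP-D3(BJ)/def2-SVP in the gas phase that comes to 14.3 kcal/mol.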